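`C/[N+:3]([O-:6])=[CH:7]/c1cccs1.OC[C:9]#[CH:8]`

What does one group on the alkyne partner do to the barrier of a ring-forming addition, and to the transition state that this barrier belongs to? The hydroxymethyl case joins a nitrone that carries a thiophene ring on C7 to a terminal alkyne: `C/[N+:3]([O-:6])=[CH:7]/c1cccs1.OC[C:9]#[CH:8]>>C[N:3]1[O:6][CH:8]=[C:9](CO)[C@@H:7]1c1cccs1`. The methylthio case takes the same nitrone and replaces that alkyne by `CS[C:9]#[CH:8]`, with `CS[C:9]1=[CH:8][O:6][N:3](C)[C@@H:7]1c1cccs1` as product. In both products a ring of five atoms holds N3, O6, C8, C9 and C7. Two bonds form, C7-C9 and O6-C8. The varied group stands on C9, an atom that gains a bond, and its neighbour C8 gains the other.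

Does a group placed there reach the barrier at all? Does it touch only the bond at its own carbon, or also the bond at C8? And what happens to the charge on C9?

Energies come first: what follows is electronic energy at ωB97M-V/def2-TZVP on geometries from B3LYP-D3(BJ)/def2-SVP in the gas phase, with each barrier counted from the complex of the two partners, wherever nothing else is named. In the calculation, going from the hydroxymethyl member to the methylthio member lowers the barrier in electronic energy above the complex of the two partners at ωB97M-V/def2-TZVP//B3LYP-D3(BJ)/def2-SVP in the gas phase by 1.4 kcal/mol, from 20.9 kcal/mol to 19.5 kcal/mol.

For the two transition states, by bond order is meant the Wiberg bond order in the IAO basis, by charge the IAO charge, at B3LYP-D3(BJ)/def2-SVP. Begin with the bond that the carbon bearing the varied group makes: C7-C9 at the transition state of the hydroxymethyl member, 2.21 Å, is shorter than that bond at the transition state of the methylthio member, 2.27 Å. Then comes the bond at C8, where the oxygen of the nitrone arrives: O6-C8 at the transition state of the methylthio member, 1.96 Å, is shorter than that bond at the transition state of the hydroxymethyl member, 2.00 Å. How far has each bond come in the hydroxymethyl member? Here at the transition state of the hydroxymethyl member, O6-C8 and C7-C9 are about equally far along. As for the place of the saddle point along the path, the transition state is early in both members.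

What charge sits on the carbon that carries the group? The charge on C9 at the transition state of the methylthio member, -0.28 e, is more negative than that at the transition state of the hydroxymethyl member, -0.12 e. At the terminal alkyne carbon, the optimised structures show C8 with a charge of -0.15 e at the transition state of the hydroxymethyl member, and C8 with a charge of -0.17 e at the transition state of the methylthio member. On the nitrone side, the two members are about the same in the charge on C7 and the charge on O6, all at the transition state.

Where does the step end? The reaction energy in electronic energy between the minima at the two ends of the path at ωB97M-V/def2-TZVP//B3LYP-D3(BJ)/def2-SVP in the gas phase for the methylthio member, -37.5 kcal/mol, is higher than that for the hydroxymethyl member, -39.2 kcal/mol.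

A second pair of barriers stands beside the first. The hydroxymethyl member has a barrier of 18.5 kcal/mol in electronic energy above the complex of the two partners at B3LYP-D3(BJ)/def2-SVP in the gas phase for the hydroxymethyl member. The methylthio member comes to a barrier of 17.3 kcal/mol in electronic energy above the complex of the two partners at B3LYP-D3(BJ)/def2-SVP in the gas phase for the methylthio member.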